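Which atoms of these two molecules end up joined to each other, and what does the product look like?

Let us start with what sits on the atoms that react. In `COB(OC)[CH:6]=[CH2:1]`, the alkene carbon C6 carries a dimethoxyboryl group and one hydrogen, and its double-bond partner C1 is a bare methylene end with two hydrogens. The other molecule, `[N-:4]=[N+:8]=[O:5]`, is a chain of three atoms with no substituent at all: N4 at one end with the negative formal charge, N8 in the middle with the positive formal charge, and an uncharged O5 at the other end. Written as one step, the two sides are `[N-:4]=[N+:8]=[O:5].COB(OC)[CH:6]=[CH2:1]>>COB(OC)[C@@H:6]1[N:4]=[N:8][O:5][CH2:1]1`.

The step drawn here, read from left to right, is a 1,3-dipolar cycloaddition of nitrous oxide to an alkene.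

The right-hand side holds one molecule, `COB(OC)[C@@H:6]1[N:4]=[N:8][O:5][CH2:1]1`, a ring of five atoms in the order C6, N4, N8, O5, C1. Two bonds are new: O5-C1, which places the oxygen on the methylene end, and N4-C6, which places the terminal nitrogen on the carbon bearing boron. No bond is gone altogether. C1-C6 drops to a single bond, and O5-N8 drops to a single bond. The product carries no formal charges, and C6 is drawn as a stereocentre.

All energies are electronic energies in the gas phase; a reaction energy is the difference between the separate, relaxed molecules of the two sides; the geometries come from B3LYP-D3(BJ)/def2-SVP and stay the same at both levels. For this step the calculation gives a reaction energy of -9.4 kcal/mol at M06-2X/def2-TZVP and of -10.8 kcal/mol at ωB97M-V/def2-TZVP; the shift is -1.4 kcal/mol. For this class (152 counted steps), shifts run from -3.0 kcal/mol to -1.8 kcal/mol in eight cases of ten, with a median of -2.5 kcal/mol; this step is among those counted and lies over that span. Given a further step of the class, its reaction energy at M06-2X/def2-TZVP less 2.5 kcal/mol stands for the one at ωB97M-V/def2-TZVP, allowing 0.7 kcal/mol, that span's farthest reach from its median; the margin is on the shift between the two levels alone, not on how accurate either level is. For this step the rule yields -9.4 kcal/mol less 2.5 kcal/mol, that is -11.9 kcal/mol; the calculation at ωB97M-V/def2-TZVP has -10.8 kcal/mol; the difference, 1.1 kcal/mol, is outside the margin.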